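`CC(C)C[C@@:4]1([O:9]C)[N:6]=[N:5]1`

Look at C4, the carbon at the centre of this case, and ask what it carries. You will find four bonds on it. One goes to O9, the oxygen of a methoxy group. One goes to a methylene group, and that methylene is attached to a branching carbon with two methyl groups, which makes the chain an isobutyl group. The other two go to the nitrogens N5 and N6. What do those two nitrogens carry? Each is bonded to C4 and to the other nitrogen, with a double bond between them, and neither bears a hydrogen or any other group. The ring of the reactant has three atoms: C4, N5 and N6.

Written out, with labels on the atoms that take part, the step is `CC(C)C[C@@:4]1([O:9]C)[N:6]=[N:5]1>>CC(C)C[C:4][O:9]C.[N:6]#[N:5]`. The step drawn here, read from left to right, is a loss of dinitrogen from a diazirine to a carbene.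

Which bonds change as drawn? Start at the ring. C4-N6 breaks, and C4-N5 breaks. That makes two bonds broken, both of them at C4, and the ring is gone. And what happens between the nitrogens? N6-N5, drawn double in the ring, rises to a triple bond. The two nitrogens now stand apart as dinitrogen, `N#N`. What remains is `C[O:9][C:4]CC(C)C`, and what is new in it sits at C4, which now bears two groups: O9 with its methyl group, and the methylene of the isobutyl chain. That chain and that methyl group are drawn the same on both sides of the arrow.

On geometries from B3LYP-D3(BJ)/def2-SVP throughout: electronic energies in the gas phase, with barriers from the reactant at its lowest located minimum. Between B3LYP-D3(BJ)/def2-SVP and B3LYP-D3(BJ)/def2-TZVP this step's barrier moves by -4.2 kcal/mol: from 28.1 kcal/mol to 23.9 kcal/mol. In its class, 56 steps computed alike, the same change comes to -4.4 kcal/mol in the median and to between -5.3 kcal/mol and -3.3 kcal/mol in eight of ten: this step lies inside that span. What to allow for on a next step of this class computed alike: 1.1 kcal/mol around the barrier at B3LYP-D3(BJ)/def2-SVP with the class's median added, as in eight of ten or more of these steps. For this step the sum is 23.7 kcal/mol and the barrier at B3LYP-D3(BJ)/def2-TZVP 23.9 kcal/mol: 0.2 kcal/mol apart, within the allowance; taken as it is, the barrier at B3LYP-D3(BJ)/def2-SVP misses that at B3LYP-D3(BJ)/def2-TZVP by 4.2 kcal/mol; this step is itself among the 56 steps counted.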